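The ring of atoms in which the bonds change has five members at the transition state, and all five can be picked out of the reaction as drawn: `C=C/[CH:7]=[N+:5](/C)[CH2-:6].N#CC[CH:8]=[CH2:2]>>C=C[C@@H:7]1[N:5](C)[CH2:6][C@@H:8](CC#N)[CH2:2]1`. Take the left-hand partner to begin with. It is an azomethine ylide: C7, N5 and C6 stand in a row, with a double bond drawn between C7 and N5, a formal plus charge on N5 and a formal minus charge on C6. N5 carries a methyl group, C7 carries a vinyl group and one hydrogen, and C6 is a methylene end. The right-hand partner is allyl cyanide: C2-C8 is its terminal double bond, C2 is a methylene end, and C8 carries the cyanomethyl group. The ylide brings three atoms and the alkene brings two.

The product is a pyrrolidine, a ring of five atoms drawn in the sequence N5, C6, C8, C2, C7. Reading it off, C7 is bonded to C2 and C6 is bonded to C8, so C7-C2 and C6-C8 are the two new bonds, and both form in the same step. The cyanomethyl group thus stands on the ring carbon next to C6, and C2 is a ring methylene between C7 and C8. C7-N5 drops to a single bond, and N5 is a neutral amine nitrogen bonded to C6, C7 and its methyl group. C2-C8 drops to a single bond as well, and the formal charges on N5 and C6 are gone. The vinyl group on C7 and the cyano group are drawn unchanged on both sides. C7 and C8 are stereocentres in the product, each drawn with a definite configuration. The saddle point between these structures is the endo one. What remains is the height of the pass.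

No structure was relaxed in a solvent: each number there rests on single points at the gas-phase geometries and is set against the gas phase; energies are electronic, at B3LYP-D3(BJ)/def2-SVP, the barrier counted from the complex of the two partners; 0.5 kcal/mol or less counts as about the same. For this step the calculation gives a barrier of 5.2 kcal/mol in the gas phase. For acetonitrile, the conductor-like model raises the barrier by 0.1 kcal/mol; SMD raises it by 0.4 kcal/mol: both count as about the same as in the gas phase. For toluene, the conductor-like model leaves the barrier unchanged to the tenth of a kcal/mol; SMD raises it by 0.4 kcal/mol: both count as about the same as in the gas phase. Between the two solvents in the conductor-like model the barrier differs by 0.1 kcal/mol, which counts as about the same. The charges are IAO charges. The labelled atoms are C7, N5 and C6 of the ylide and C8 and C2 of the alkene; C7-C2 and C6-C8 are the new bonds, and C7-N5 and C2-C8 each drop to a single bond. At the transition state the labelled atoms bear 0.14 e less charge, signs aside, than at the reactant end of the path. Take 100 steps computed alike whose labelled atoms bear over 0.10 e less charge, signs aside, at the transition state: acetonitrile in the conductor-like model lowers the barrier in 31 of them, leaves it about the same in 36 and raises it in 33; this step is among the 36 with about the same barrier; in SMD acetonitrile leaves this step's barrier about the same.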